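What would a reader see first in `C[Si](C)(C)C/[CH:1]=[CH:9]\[O:4][CH2:2][CH:3]=[CH2:6]`? The forecaster reasoned that the six labelled atoms should reorganise in one pericyclic event through a chair. It pictured the allyl part lying over the vinyl ether part. The drawn structures fix the changes: C1-C6 forms, O4-C2 breaks, and the product is `C[Si](C)(C)C[C@@H:1]([CH2:6][CH:3]=[CH2:2])[CH:9]=[O:4]`, an aldehyde with the silylmethyl group next to the new stereocentre at C1.

What would set the height of the barrier? The forecaster argued that the silylmethyl group on C1 should push electron density into the vinyl ether terminus. It thought that this donation would steady the oxygen-bearing fragment as the carbon-oxygen bond loosens. The forecaster assumed that the unsubstituted allyl part would neither help nor hinder. It concluded that the barrier should come out somewhat under that of the unsubstituted parent ether.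

What about the geometry? The forecaster expected the forming carbon-carbon contact to be longer than the breaking carbon-oxygen contact. It guessed that the transition state would be central.

Now the sceptic's questions, one at a time. Is the stationary point a proper saddle? The optimised structure is a chair ring of six reacting atoms with a single imaginary frequency of 391i cm-1. How far apart are the two carbons that must join? The saddle point has a C1-C6 distance of 2.43 Å at the transition state, against a C1-C6 distance of 1.55 Å at the product end of the path. On this contact, the blind forecast of 2.20 Å for C1-C6 at the transition state came out 0.23 Å too short. How much has the ether bond stretched? The calculation starts from an O4-C2 distance of 1.42 Å at the reactant end of the path and arrives at an O4-C2 distance of 1.97 Å at the transition state. The forecast of 1.92 Å for O4-C2 came out 0.05 Å too short, which counts as a hit.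

Lengths alone do not say how much bonding is present, and a definition has to come before any such count: the charges are IAO charges and the bond orders are of Wiberg's kind, in the IAO basis, at B3LYP-D3(BJ)/def2-SVP. With that settled, the saddle point carries a C1-C6 bond order of 0.27 at the transition state and an O4-C2 bond order of 0.41. Turned into progress, C1-C6 has covered 28% of the way to its product bond order, and O4-C2 has covered 57% of the way to its product bond order. What does the motion across the saddle consist of? In the mode, O4-C2 makes up 59% of the stretching of the two forming and breaking bonds in the imaginary mode. Where on the way from reactant to product does all this place the saddle? By the bond orders, on average the two forming and breaking bonds stand at 43% of their change in bond order at the transition state. As to its position, the blind forecast that the transition state would be central holds: the transition state is central.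

Does charge move onto the oxygen? The analysis finds O4 with a charge of -0.34 e at the reactant end of the path and O4 with a charge of -0.43 e at the transition state.

Only the energy remains, and an energy means nothing until its convention is fixed: the level is ωB97M-V/def2-TZVP//B3LYP-D3(BJ)/def2-SVP in the gas phase and the energies are given in electronic energy, unless something else is named; a barrier is counted from the reactant at its lowest located minimum. How much does the answer depend on the functional? One functional yields a barrier of 24.7 kcal/mol in electronic energy above the reactant at its lowest located minimum at B3LYP-D3(BJ)/def2-TZVP//B3LYP-D3(BJ)/def2-SVP in the gas phase. A second yields a barrier of 31.8 kcal/mol in electronic energy above the reactant at its lowest located minimum at ωB97X-D/def2-TZVP//B3LYP-D3(BJ)/def2-SVP in the gas phase. Does a surrounding medium matter? By the continuum test, going from the gas phase to the SMD (solvation model based on density) continuum model of acetonitrile at B3LYP-D3(BJ)/def2-SVP, in electronic energy, moves the barrier, counted from the reactant at its lowest located minimum, by 0.7 kcal/mol, which counts as about the same. Where does the rearrangement end? The aldehyde lies at a -16.0 kcal/mol reaction energy in electronic energy between the separate, relaxed molecules of the two sides at ωB97M-V/def2-TZVP//B3LYP-D3(BJ)/def2-SVP in the gas phase. And the reference value for the climb itself? The chair saddle stands at a barrier of 31.7 kcal/mol in electronic energy above the reactant at its lowest located minimum at ωB97M-V/def2-TZVP//B3LYP-D3(BJ)/def2-SVP in the gas phase. Against that number, the blind forecast of 26.0 kcal/mol for the barrier in electronic energy above the reactant at its lowest located minimum at ωB97M-V/def2-TZVP//B3LYP-D3(BJ)/def2-SVP in the gas phase came out 5.7 kcal/mol too low.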